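`O=[C:9]=[CH:8]Br.C1CC([CH:5]=[O:7])C1>>O=[C:9]1[C@@H:8](Br)[C@H:5](C2CCC2)[O:7]1`

`O=[C:9]=[CH:8]Br.FC(F)(F)c1cccc([CH:5]=[O:7])c1>>O=[C:9]1[C@H:8](Br)[C@@H:5](c2cccc(C(F)(F)F)c2)[O:7]1`

One class holds both reactions shown: taken from left to right as drawn, either one is a [2+2] cycloaddition of a ketene with a carbonyl compound to a beta-lactone.

What stays the same in both reactions is the ketene and the reacting core of its partner. On the left-hand side of each stands bromoketene, where C8 carries the bromine and one hydrogen and is doubly bonded to C9, the carbon that also holds the ketene oxygen. Beside it stands an aldehyde, with C5 carrying one hydrogen and doubly bonded to O7. On the right-hand side of each stands one molecule, a beta-lactone, whose four-membered ring is made of three carbons and one oxygen. Two new bonds appear there, C8-C5 and C9-O7. C8-C9 drops to a single bond, and C5-O7 drops to a single bond. The ring runs from C9 through C8 and C5 to O7 and back to C9.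

The one group that is changed stands on C5, an atom whose bonds change, and it stands there on both sides. In the cyclobutyl member it is a cyclobutyl ring, joined through one of its carbons to C5. In the 3-(trifluoromethyl)phenyl member it is a benzene ring joined to C5, and that ring carries a trifluoromethyl group at position three, counted from the carbon attached to C5. On the right-hand side, C5 is bonded to C8 and O7, which places the changed group next to both atoms.

Reaction energies are ranked with their signs, the more negative being the lower, and not ranked at 1.0 kcal/mol or less apart; the four reaction energies are electronic energies, computed for the gas phase; the structures of reactants and products were optimised once, at B3LYP-D3(BJ)/def2-SVP, and both levels use them; either member's reaction energy is a difference between the separate, relaxed molecules of the two sides: right-hand side less left-hand side.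

At B3LYP/def2-SVP the cyclobutyl member shows a reaction energy of -32.1 kcal/mol, the 3-(trifluoromethyl)phenyl member one of -26.1 kcal/mol: a difference of 6.0 kcal/mol, and the cyclobutyl member lies lower.

At B3LYP-D3(BJ)/def2-SVP, -37.7 kcal/mol is computed as the reaction energy of the cyclobutyl member, -31.7 kcal/mol as that of the 3-(trifluoromethyl)phenyl member, so that the cyclobutyl member lies 6.0 kcal/mol lower.

The 3-(trifluoromethyl)phenyl member's reaction energy less the cyclobutyl member's equals the energy of an exchange on paper, in which the 3-(trifluoromethyl)phenyl member's reaction runs forwards and the cyclobutyl member's backwards.

The step from B3LYP/def2-SVP to B3LYP-D3(BJ)/def2-SVP changes the reaction energy of the cyclobutyl member by -5.6 kcal/mol and that of the 3-(trifluoromethyl)phenyl member by -5.6 kcal/mol; the difference is +6.0 kcal/mol both times: unchanged to the tenth.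

The count for this class covers 461 pairs built from 357 reactions: a pair's difference changes by a median of 0.9 kcal/mol, against 5.4 kcal/mol for a reaction energy alone, both as sizes; in eight pairs out of ten the change is 1.5 kcal/mol or less; of 396 pairs with a lower member at B3LYP/def2-SVP, that member is still the lower at B3LYP-D3(BJ)/def2-SVP in 379, the other one in none, and the call is too close in 17; this pair was itself counted.

If the pair is a new one of this class, the difference at B3LYP/def2-SVP is kept as the estimate at B3LYP-D3(BJ)/def2-SVP, with 1.5 kcal/mol either way covering eight cases out of ten; the lower member stays the lower in 379 of 396 pairs that can be ranked; one reaction energy alone shifts by 5.4 kcal/mol in the median, at least double the 0.9 kcal/mol of a difference; agreement between the two settings is counted; the accuracy of either level is a separate matter.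

The rule holds exactly here: the difference is the same to the tenth at both settings; and the cyclobutyl member keeps the lower reaction energy from B3LYP/def2-SVP to B3LYP-D3(BJ)/def2-SVP.

How often such an estimate holds was counted on some computed cases of the class; for further cases it may hold less often.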